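Start from the drawing, `CO/[CH:1]=[CH:6]\[CH:9]=[CH2:5].FC(F)C[CH:3]=[O:8]>>CO[C@H:1]1[CH:6]=[CH:9][CH2:5][C@@H:3](CC(F)F)[O:8]1`. A methoxy group sits on C1, at one end of the four-carbon chain, and C6 next to it carries only hydrogen. C5 at the other end of that chain is a methylene end, and C9 next to it also carries only hydrogen. In the other molecule C3 is the aldehyde carbon: it holds O8 by a double bond, one hydrogen, and a methylene whose neighbouring carbon bears two fluorines. The step drawn here, read from left to right, is a hetero-Diels-Alder reaction of a diene with a heterodienophile.

Reading the two sides against each other: two bonds form, C5-C3 and C1-O8. C3-O8 drops to a single bond, C6-C1 drops to a single bond, C5-C9 drops to a single bond, and C9-C6 rises to a double bond. The product is a six-membered ring made of C1, C6, C9, C5, C3 and O8, with the methoxy group on C1 and the fluorinated chain on C3. So both substituted ring carbons flank O8.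

The saddle point and the minima on both sides were optimised at B3LYP-D3(BJ)/def2-SVP in the gas phase. At the saddle point the reacting atoms form a ring of six atoms, and the shape is exo. Every other level in these notes is a single point on those structures. How high is the barrier at the geometry's own level? What does each other level make of this saddle point? And how much energy does the step release at each level?

Unless something else is named, an energy here is an electronic energy at B3LYP-D3(BJ)/def2-SVP in the gas phase and a barrier is counted from the separated molecules. The calculation finds a 14.6 kcal/mol barrier in electronic energy above the separated molecules at B3LYP-D3(BJ)/def2-SVP in the gas phase. Changing the basis set gives an 18.7 kcal/mol barrier in electronic energy above the separated molecules at B3LYP-D3(BJ)/def2-TZVP//B3LYP-D3(BJ)/def2-SVP in the gas phase. With another functional on the original basis set, the step has a 13.0 kcal/mol barrier in electronic energy above the separated molecules at PBE0-D3(BJ)/def2-SVP//B3LYP-D3(BJ)/def2-SVP in the gas phase. A third functional on that basis set brings a 17.6 kcal/mol barrier in electronic energy above the separated molecules at ωB97X-D/def2-SVP//B3LYP-D3(BJ)/def2-SVP in the gas phase.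

Now the two ends of the path, product against reactants. The geometry's own level has a reaction energy of -30.8 kcal/mol in electronic energy between the separate, relaxed molecules of the two sides at B3LYP-D3(BJ)/def2-SVP in the gas phase. Changing the basis set gives a reaction energy of -24.4 kcal/mol in electronic energy between the separate, relaxed molecules of the two sides at B3LYP-D3(BJ)/def2-TZVP//B3LYP-D3(BJ)/def2-SVP in the gas phase. The second functional brings a reaction energy of -39.0 kcal/mol in electronic energy between the separate, relaxed molecules of the two sides at PBE0-D3(BJ)/def2-SVP//B3LYP-D3(BJ)/def2-SVP in the gas phase. The third comes out with a reaction energy of -36.8 kcal/mol in electronic energy between the separate, relaxed molecules of the two sides at ωB97X-D/def2-SVP//B3LYP-D3(BJ)/def2-SVP in the gas phase.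

Last, each level against the geometry's own, in the same order. For the change of basis set, going from B3LYP-D3(BJ)/def2-SVP to B3LYP-D3(BJ)/def2-TZVP//B3LYP-D3(BJ)/def2-SVP, in electronic energy in the gas phase, raises the barrier, counted from the separated molecules, by 4.1 kcal/mol. For the second functional, going from B3LYP-D3(BJ)/def2-SVP to PBE0-D3(BJ)/def2-SVP//B3LYP-D3(BJ)/def2-SVP, in electronic energy in the gas phase, lowers the barrier, counted from the separated molecules, by 1.6 kcal/mol. For the third, going from B3LYP-D3(BJ)/def2-SVP to ωB97X-D/def2-SVP//B3LYP-D3(BJ)/def2-SVP, in electronic energy in the gas phase, raises the barrier, counted from the separated molecules, by 3.0 kcal/mol. Outside that comparison, ωB97M-V/def2-TZVP, which benchmarks usually find more accurate, gives this step a barrier of 19.9 kcal/mol and a reaction energy of -33.4 kcal/mol on the same geometries.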